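`F[C:4]1=[CH:8][C@@H:2]2[CH:3]=[CH:10][C@H:9]1[CH2:5][CH2:11]2`

Start with what you can read off the drawing: one fluorine, on C4, and C4 is the neighbour of the bridgehead C9 in this reaction: `F[C:4]1=[CH:8][C@@H:2]2[CH:3]=[CH:10][C@H:9]1[CH2:5][CH2:11]2>>F[c:4]1[cH:8][cH:2][cH:3][cH:10][cH:9]1.[CH2:5]=[CH2:11]`.

The step drawn here, read from left to right, is a retro-Diels-Alder loss of an alkene from a bicyclooctadiene to an arene.

So what have you got on the left? The reactant `F[C:4]1=[CH:8][C@@H:2]2[CH:3]=[CH:10][C@H:9]1[CH2:5][CH2:11]2` has two bridgehead carbons, C2 and C9, each bearing one hydrogen, and three bridges run between them. One bridge is C8 and C4, joined by a double bond, with C8 attached to C2 and C4 attached to C9; C8 bears one hydrogen. A second bridge is C3 and C10, also joined by a double bond, with C3 on C2 and C10 on C9, and each of these two bears one hydrogen. The third bridge is C5 and C11, joined by a single bond, with C11 on C2 and C5 on C9, and each of these two bears two hydrogens. Any two bridges, with the bridgeheads, close a six-membered ring.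

Which bonds have to go? Two bonds break: C2-C11 and C9-C5. Those two are the whole link between the third bridge and the rest of the molecule, so the reactant comes apart into two molecules. What happens in the ring that remains? C2-C8, C2-C3, C4-C9 and C9-C10, single as drawn in the reactant, gain double-bond character, and C8-C4 and C10-C3, double as drawn, give up some of theirs. And the third bridge? C5-C11 rises to a double bond. What is new on the right? A benzene ring, `F[c:4]1[cH:8][cH:2][cH:3][cH:10][cH:9]1`, with fluorine on C4 and one hydrogen on each of its other five carbons, and a free molecule of ethene, `C=C`.

Both barriers count from the reactant at its lowest located minimum, at B3LYP-D3(BJ)/def2-SVP, with geometries and harmonic frequencies of that level, as an ideal gas at 298.15 K and 1 atm; in this class one molecule passes through the saddle point. A Gibbs free energy of activation adds to the electronic barrier the changes in zero-point energy, thermal enthalpy and, times minus the temperature, entropy. 29.0 kcal/mol in electronic energy, 25.9 kcal/mol in free energy: a correction of -3.1 kcal/mol. By itself the entropy term is -0.7 kcal/mol: on one molecule's way to the saddle point, translation and nearly all rotation stay as they were. 113 reactions counted for the class: a median correction of -3.0 kcal/mol, four in five between -3.4 kcal/mol and -2.7 kcal/mol; here it lies inside that range. Taking 3.0 kcal/mol off the electronic barrier of each of these reactions gave the one in free energy to within 0.4 kcal/mol in at least four cases in five: the margin to keep. What the median correction gives here, 26.0 kcal/mol, misses the computed 25.9 kcal/mol by 0.1 kcal/mol: inside the margin.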